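Take the structures as drawn, `C1(=C)C([C@@]2(C[C@H]1C(C=C2)=O)C(=O)N(c1[c:7]cc(cc1F)Br)C[CH:9]=[CH2:5])=O>>c1(c[c:7]2c(N(C([C@]34C=CC(=O)[C@H](C3)C(=C)C4=O)=O)C[C@@H:9]2[CH2:5])c(c1)F)Br`, and look at what sits on the reacting atoms. C7 is a carbon of the aryl ring with an open valence and no hydrogen. One neighbour of C7 is the ring carbon that bears the nitrogen; the other neighbour carries a hydrogen and stands next to the carbon with the bromine. The fluorine sits on the other ring carbon next to the nitrogen-bearing one. The nitrogen also bears the amide carbonyl and the allyl group. Read that group outward: a methylene, then C9 with one hydrogen, then C5, a terminal methylene double-bonded to C9.

What has to change? C9-C7 forms. C5-C9 becomes single. No bond breaks in the drawing. In the product, C5 carries the open valence, as a methylene on C9. The product also has a new five-membered ring, fused to the aryl ring, with the nitrogen in it. As drawn, the step is a five-membered ring closure by an aryl radical onto an allyl group.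

So you have two questions about the geometry. How close are C7 and C9 at the saddle point? And how long is the double bond there? The computed saddle point shows C9-C7 of length 2.31 Å at the saddle, and the product has C9-C7 of length 1.52 Å at the path's product end. On the other bond, you find C5-C9 at 1.32 Å at the reactant end, C5-C9 measuring 1.34 Å at the transition state and C5-C9 measuring 1.48 Å at the product end.

Now the energies. For these, the measure is gas-phase electronic energy, from the starting minimum. Both energies and geometries are those of OrbMol v2, which is a neural network potential. How high is the climb? The computation yields a 2.5 kcal/mol barrier. And where does the step finish? For the whole step you get a reaction energy that comes to -34.5 kcal/mol between the path's two minima. The barrier is that of one initial conformer. The potential imitates ωB97M-V/def2-TZVPD.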